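`C[C:3]#[N+:1][O-:5].C1C[C:7](=[O:4])C1`

The ring of atoms in which the bonds change has five members at the saddle point, C3, N1, O5, C7 and O4, and they come from two molecules: `C[C:3]#[N+:1][O-:5].C1C[C:7](=[O:4])C1>>C[C:3]1=[N:1][O:5][C:7]2(CCC2)[O:4]1`. As drawn, from left to right, this step is a 1,3-dipolar cycloaddition of a nitrile oxide to a carbonyl group.

One molecule, `C[C:3]#[N+:1][O-:5]`, is acetonitrile oxide. A methyl group sits on C3, a triple bond joins C3 to N1, and a single bond joins N1 to O5. N1 carries a formal positive charge and O5 a formal negative charge. The methyl group is the one substituent here, and it stays on C3 throughout.

The other molecule, `[O:4]=[C:7]1CCC1`, is cyclobutanone: a four-membered carbon ring with C7 as its carbonyl carbon and three methylene groups making up the rest. O4 is joined to C7 by a double bond and bears nothing else. C7 has no hydrogen; its two remaining bonds run to the ring methylene groups on either side of it.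

Each end of the nitrile oxide bonds to one end of the carbonyl group, with O4 on C3 and O5 on C7. C3-O4 forms and O5-C7 forms, so two new bonds arise in the same step. O4-C7 drops to a single bond, and C3-N1 drops to a double bond. N1-O5 is drawn as a single bond on both sides.

In the product, `C[C:3]1=[N:1][O:5][C:7]2(CCC2)[O:4]1`, a new ring runs from C3 through N1, O5, C7 and O4 back to C3. C3 now bears O4 beside its methyl group, C7 bears both O4 and O5, and the four-membered carbon ring shares C7 with the new ring. The formal charges on N1 and O5 are gone.

Counted from the separated molecules; in this class two molecules meet at the saddle point; all at B3LYP-D3(BJ)/def2-SVP in the gas phase, the geometries and harmonic frequencies too. The energy that vibrations keep at absolute zero, the zero-point energy, differs between starting point and saddle point: that difference is added. In electronic energy 10.7 kcal/mol, with zero-point energy 12.0 kcal/mol: this reaction's correction comes to +1.3 kcal/mol. 47 reactions counted for the class: a median correction of +1.0 kcal/mol, four in five between +0.7 kcal/mol and +1.7 kcal/mol. For a further reaction of the class: its electronic barrier plus 1.0 kcal/mol, margin 0.7 kcal/mol: enough in at least four of five counted reactions. Here: 11.7 kcal/mol by the sum, 12.0 kcal/mol by the calculation: 0.3 kcal/mol apart, inside the margin.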